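`C=CC[N+:4](=[CH2:6])[O-:1].COC[CH:8]=[CH2:3]`

The bonds at stake are C6-C8, O1-C3, C6-N4 and C8-C3, all between labelled atoms of this step: `C=CC[N+:4](=[CH2:6])[O-:1].COC[CH:8]=[CH2:3]>>C=CC[N:4]1[CH2:6][C@@H:8](COC)[CH2:3][O:1]1`. The step drawn here, read from left to right, is a 1,3-dipolar cycloaddition of a nitrone to an alkene. The left side holds two molecules. In the nitrone `C=CC[N+:4](=[CH2:6])[O-:1]`, N4 carries an allyl group and a formal positive charge, and it has a double bond to C6, a methylene carbon with two hydrogens and no other substituent. O1 is bonded to N4 and carries a formal negative charge. The alkene `[CH2:3]=[CH:8]COC` is an allyl methyl ether: C8 is its inner alkene carbon, with one hydrogen and the methoxymethyl group, and C3 is its terminal methylene carbon. The right side holds one neutral molecule, `C=CC[N:4]1[CH2:6][C@@H:8](COC)[CH2:3][O:1]1`, built around a saturated five-membered ring of N4, C6, C8, C3 and O1. New on this side are C6-C8, which joins the nitrone's methylene carbon to the inner alkene carbon, and O1-C3, which joins the nitrone's oxygen to the terminal methylene carbon. C6-N4 drops to a single bond, and C8-C3 drops to a single bond. The formal charges on N4 and O1 are gone. C8 is now a stereocentre, drawn with one defined configuration, bearing C6, C3, the methoxymethyl group and one hydrogen. A reaction energy is the difference between the separate, relaxed molecules of the two sides; the comparison is of electronic energies in the gas phase; one set of geometries, optimised at B3LYP-D3(BJ)/def2-SVP, serves both levels. From B3LYP-D3(BJ)/def2-SVP to ωB97M-V/def2-TZVP this step's reaction energy goes from -32.4 kcal/mol to -36.1 kcal/mol; the shift is -3.7 kcal/mol. In this class, with 482 steps counted, the shift has its median at -3.8 kcal/mol; -6.0 kcal/mol to -2.4 kcal/mol holds eight of ten; among those counted, this step lies inside that span. Given a further step of the class, the reaction energy at ωB97M-V/def2-TZVP is estimated as the one at B3LYP-D3(BJ)/def2-SVP less 3.8 kcal/mol; the margin is 2.2 kcal/mol, as far as that span reaches from the median; it is the shift's spread that the margin measures: how near either level comes to the true value is another matter. For this step the rule yields -32.4 kcal/mol less 3.8 kcal/mol, that is -36.2 kcal/mol; the value computed at ωB97M-V/def2-TZVP is -36.1 kcal/mol, 0.1 kcal/mol away, inside the margin.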